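The substrate of this case is drawn as `c1ccc(C/[CH:6]=[CH:7]/[O:9][CH2:5][C:3]#[CH:8])cc1`. A benzyl group sits on C6, and C6 is joined by a double bond to C7. C7 carries O9, and O9 links this alkene to the methylene carbon C5. C5 stands next to C3, and C3 is joined by a triple bond to the terminal carbon C8, which bears one hydrogen. The phenyl ring is not among the reacting atoms; its only link to them is the methylene carbon of the benzyl group on C6.

The whole change is drawn as `c1ccc(C/[CH:6]=[CH:7]/[O:9][CH2:5][C:3]#[CH:8])cc1>>c1ccc(C[C@H:6]([CH:8]=[C:3]=[CH2:5])[CH:7]=[O:9])cc1`. As drawn, from left to right, this step is a propargyl Claisen-type [3,3]-sigmatropic rearrangement to an allene. Comparing the two sides, C6-C8 is the new bond, and O9-C5 is the bond that breaks. C7-O9 rises to a double bond, and C6-C7 drops to a single bond. C7 is an aldehyde carbon in the product. C5-C3 rises to a double bond. C3-C8, a triple bond in the reactant, is a double bond in the product, so C8, C3 and C5 make up an allene. C6 ends up bearing the benzyl group, a hydrogen, C7 and C8, four different substituents, so it is a stereocentre as drawn. The atoms C6, C7, O9, C5, C3 and C8 form a chain, and the new bond joins its two ends.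

The drawings carry no energies; those come from the calculation. Unless something else is named, an energy here is an electronic energy at B3LYP-D3(BJ)/def2-SVP in the gas phase, and a barrier is counted from the minimum at the reactant end of the path. By bond order is meant the Wiberg bond order in the IAO basis. The path has a single stage. The atoms to watch along the path are C6, C8, O9 and C5. 2% into the stretch of the path in which the bonds change, the electronic energy at B3LYP-D3(BJ)/def2-SVP in the gas phase stands at 13.9 kcal/mol above the minimum at the reactant end of the path; C6-C8 is 2.66 Å long (bond order 0.04), O9-C5 is 1.47 Å long (0.89).

Where does the transition state lie? The transition state lies at 40% of the stretch of the path in which the bonds change. Judged by how far the bond changes have come, the transition state is early. In the calculation, C6, C7, O9, C5, C3 and C8 form a ring of six atoms at the transition state.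

How high is the barrier? The step carries a barrier of 25.8 kcal/mol in electronic energy above the minimum at the reactant end of the path at B3LYP-D3(BJ)/def2-SVP in the gas phase. Beside it stands a barrier of 30.6 kcal/mol in electronic energy above the minimum at the reactant end of the path at ωB97M-V/def2-TZVP//B3LYP-D3(BJ)/def2-SVP in the gas phase.

What lengths do C6-C8 and O9-C5 have beyond the transition state? 74% into the stretch of the path in which the bonds change, the electronic energy at B3LYP-D3(BJ)/def2-SVP in the gas phase stands at 9.6 kcal/mol above the minimum at the reactant end of the path; C6-C8 is 1.83 Å long (bond order 0.76), O9-C5 is 2.18 Å long (0.12). The point at 74% of that stretch is not the path's end: its energy stands 33.6 kcal/mol above the minimum at the product end of the path. The step as a whole comes out with a -24.0 kcal/mol reaction energy in electronic energy between the minima at the two ends of the path at B3LYP-D3(BJ)/def2-SVP in the gas phase.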